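`CC(=O)[N-:2]/[N+:9](C)=[N:7]/C(F)F.CC(=O)[C:3]#[CH:6]`

The bonds N7-C6 and N2-C3 have to be made in `CC(=O)[N-:2]/[N+:9](C)=[N:7]/C(F)F.CC(=O)[C:3]#[CH:6]>>CC(=O)[N:2]1[N:9](C)[N:7](C(F)F)[CH:6]=[C:3]1C(C)=O`. Nothing has to break outright. N7-N9, drawn double in the azimine, drops to a single bond in the ring, and C6-C3, drawn triple in the alkyne, stands as a double bond in the product. Reading the partners atom by atom gives the connections. In `CC(=O)[N-:2]/[N+:9](C)=[N:7]/C(F)F` the three nitrogens form a chain: N2 carries the acetyl group and a formal negative charge, N9 carries the methyl group and a formal positive charge, and N7 carries the difluoromethyl group. In `[CH:6]#[C:3]C(C)=O` C3 bears an acetyl group and C6 bears a hydrogen. The two ends of the nitrogen chain attach to the two alkyne carbons, N2 to C3 and N7 to C6. The product `CC(=O)[C:3]1=[CH:6][N:7](C(F)F)[N:9](C)[N:2]1C(C)=O` therefore holds a five-membered ring made of N2, N9, N7, C6 and C3, and it carries no formal charges.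

The step drawn here, read from left to right, is a 1,3-dipolar cycloaddition of an azimine to an alkyne. At the saddle point the reacting atoms form a ring of five atoms. This saddle point and the minima on both sides were optimised at B3LYP-D3(BJ)/def2-SVP in the gas phase; every other level below is a single point on those optimised structures. How high is the barrier, what reaction energy belongs to the step, and how far do these numbers differ from level to level?

Some convention comes first: unless something else is named, an energy here is an electronic energy at B3LYP-D3(BJ)/def2-SVP in the gas phase, and a barrier is counted from the separated molecules. At the level of the optimisation, the calculation finds a barrier in electronic energy above the separated molecules at B3LYP-D3(BJ)/def2-SVP in the gas phase that comes to 3.2 kcal/mol. For the step as a whole it gives a -71.8 kcal/mol reaction energy in electronic energy between the separate, relaxed molecules of the two sides at B3LYP-D3(BJ)/def2-SVP in the gas phase.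

Two of the other levels share a basis set, and they come next. The first of this pair yields a barrier in electronic energy above the separated molecules at B3LYP/6-31G(d)//B3LYP-D3(BJ)/def2-SVP in the gas phase that comes to 11.5 kcal/mol. Its figure for the whole step is a -61.7 kcal/mol reaction energy in electronic energy between the separate, relaxed molecules of the two sides at B3LYP/6-31G(d)//B3LYP-D3(BJ)/def2-SVP in the gas phase. Set against B3LYP-D3(BJ)/def2-SVP, B3LYP/6-31G(d)//B3LYP-D3(BJ)/def2-SVP raises the barrier, counted from the separated molecules, by 8.2 kcal/mol, both in electronic energy in the gas phase. The second of the pair yields a barrier in electronic energy above the separated molecules at B3LYP-D3(BJ)/6-31G(d)//B3LYP-D3(BJ)/def2-SVP in the gas phase that comes to 2.6 kcal/mol. Across the step it has a -70.5 kcal/mol reaction energy in electronic energy between the separate, relaxed molecules of the two sides at B3LYP-D3(BJ)/6-31G(d)//B3LYP-D3(BJ)/def2-SVP in the gas phase. Set against B3LYP-D3(BJ)/def2-SVP, B3LYP-D3(BJ)/6-31G(d)//B3LYP-D3(BJ)/def2-SVP moves the barrier, counted from the separated molecules, by 0.6 kcal/mol, which counts as about the same, both in electronic energy in the gas phase.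

The remaining two levels each bring a functional and a basis set of their own. One of them assigns the saddle point a barrier in electronic energy above the separated molecules at ωB97X-D/6-311+G(d,p)//B3LYP-D3(BJ)/def2-SVP in the gas phase that comes to 10.4 kcal/mol. The two sides of the step stand apart by a -69.7 kcal/mol reaction energy in electronic energy between the separate, relaxed molecules of the two sides at ωB97X-D/6-311+G(d,p)//B3LYP-D3(BJ)/def2-SVP in the gas phase. Set against B3LYP-D3(BJ)/def2-SVP, ωB97X-D/6-311+G(d,p)//B3LYP-D3(BJ)/def2-SVP raises the barrier, counted from the separated molecules, by 7.2 kcal/mol, both in electronic energy in the gas phase. The final level assigns a barrier in electronic energy above the separated molecules at ωB97M-V/def2-TZVP//B3LYP-D3(BJ)/def2-SVP in the gas phase that comes to 9.8 kcal/mol. Its value for the whole step is a -69.4 kcal/mol reaction energy in electronic energy between the separate, relaxed molecules of the two sides at ωB97M-V/def2-TZVP//B3LYP-D3(BJ)/def2-SVP in the gas phase. Set against B3LYP-D3(BJ)/def2-SVP, ωB97M-V/def2-TZVP//B3LYP-D3(BJ)/def2-SVP raises the barrier, counted from the separated molecules, by 6.6 kcal/mol, both in electronic energy in the gas phase.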